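`C[n:7]1[n:4][n:8][c:3](CC(F)(F)F)[n:1]1`

A methyl group sits on N7 and a methylene group carrying a trifluoromethyl group sits on C3 in the reaction as drawn: `C[n:7]1[n:4][n:8][c:3](CC(F)(F)F)[n:1]1>>C[N-:7][N+:1]#[C:3]CC(F)(F)F.[N:4]#[N:8]`. As drawn, from left to right, this step is a loss of dinitrogen from a 2-substituted tetrazole to a nitrile imine. The reactant is a five-membered ring of four nitrogens and one carbon, running N7, N4, N8, C3, N1 and back to N7. N4, N8 and N1 carry no substituent. Two ring bonds break: C3-N8 and N7-N4. N4 and N8 leave as a pair, and N4-N8 becomes the triple bond of dinitrogen. The other product is an open chain with N7, N1 and C3 in a row. C3-N1 rises to a triple bond in that chain. The reactant has no formal charges, while the open chain has two: a negative charge on N7, which bears the methyl group, and a positive charge on N1, which bears no group. The geometries are those optimised in the gas phase, and a solvent model enters by single-point energies on them; all barriers rest on electronic energies from B3LYP-D3(BJ)/def2-SVP; the zero of every barrier is the reactant at its lowest located minimum. This step's barrier is 48.4 kcal/mol in a conductor-like polarizable continuum model of acetonitrile and 49.2 kcal/mol in the SMD (solvation model based on density) continuum model of acetonitrile: the change of model shifts the barrier by +0.8 kcal/mol. In the class as counted, 274 steps, the shift of the barrier has +1.1 kcal/mol as its median and +0.7 kcal/mol to +1.3 kcal/mol as the span of eight in ten; this step, itself counted, lies within that span. With a further step of the class in view, the estimate of the barrier in the SMD model of acetonitrile is the value in the conductor-like model of acetonitrile plus 1.1 kcal/mol; the margin that goes with the estimate is 0.4 kcal/mol, the span's greatest distance from the median; no error of a continuum model is in that margin, only the spread of the shift. For the step at hand, 48.4 kcal/mol plus 1.1 kcal/mol gives 49.5 kcal/mol; the barrier computed in the SMD model of acetonitrile is 49.2 kcal/mol; the gap, 0.3 kcal/mol, lies inside the margin; the barrier in the conductor-like model of acetonitrile, left as it is, lies 0.8 kcal/mol from the value computed in the SMD model of acetonitrile.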